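The question is how high the barrier is, and how long the breaking and forming bonds are at the transition state, for the step `C([C@@H]([CH2:3]OC(C)(C)C)NC([C@H](N)CC(O)=O)=O)(OC)=O.[O:7][N:2]1C(c2ccccc2C1=O)=O>>CC(C)(C)O[CH:3][C@@H](NC([C@H](N)CC(O)=O)=O)C(OC)=O.[N:2]1(C(c2ccccc2C1=O)=O)[OH:7]`.

The forecaster reasoned that the ether oxygen on C3 should help this step. It thought that the oxygen lone pair would stabilise the developing radical at C3 and make the C3-H3 bond weaker than an ordinary alkane one. The forecaster assumed the site to be somewhat electron rich, which should suit the electrophilic phthalimide oxyl. Its two imide carbonyl groups were expected to draw electron density away. The transition state should gain some polar character, with charge shifting from the ether fragment towards the oxyl. The ester group and the amide nitrogen on the neighbouring carbon were expected to oppose this polar help slightly. The tert-butyl group was expected to limit the approach and the overlap of the oxygen lone pair. The forecaster judged the forming H3-O7 bond to be weaker than the breaking C3-H3 bond, and it expected the step to be mildly uphill. A mildly uphill transfer should have a slightly late transition state, with H3 somewhat past the midpoint and closer to O7 than to C3. For the barrier, the forecaster argued from the electronic cost and a small correction. It reasoned that the lost stretching zero-point energy should lower the barrier, while the stiffened partners should raise it slightly.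

In the substrate H3 is bonded to C3. In the products the former H3 is bonded to O7, and C3 bears an unpaired electron beside the tert-butyl ether oxygen.

In kind, the step is a hydrogen atom transfer to the phthalimide N-oxyl radical.

To put numbers on the step, the scale is gas-phase free energy (low modes after Grimme, at 298 K and 1 atm), from the complex of the two partners.

A neural network potential named OrbMol v2 gave both geometries and energies. The potential was trained to match ωB97M-V with def2-TZVPD. A small network taught on like steps at the potential's target DFT level adjusted the electronic energies and left the geometries unchanged.

The step as drawn carries a 10.7 kcal/mol reaction energy from one end of the path to the other, with the products together as one complex. For the height of the transition state, the calculation shows a barrier that comes to 18.0 kcal/mol. The blind guess of 16.0 kcal/mol for the barrier lay 2.0 kcal/mol too low. Just one starting arrangement and conformer of the partners was followed.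

The N2-O7 bond of the oxyl comes out with an N2-O7 length of 1.25 Å at the reactant end, an N2-O7 distance of 1.33 Å in the transition state and an N2-O7 distance of 1.36 Å at the path's product end.

Next is the oxygen side of the transfer. In the product O7 carries the former H3 with H3-O7 of length 0.99 Å in the path's last minimum. The saddle point has an H3-O7 separation of 1.25 Å. The guess of 1.19 Å for H3-O7 turned out 0.06 Å too short.

On the carbon side, the substrate shows a C3-H3 separation of 1.09 Å at the reactant end of the path. The optimised saddle point has a C3-H3 separation of 1.31 Å. The forecast of 1.31 Å for C3-H3 was right to the printed digit. A hydrogen bond that is not drawn joins a hydrogen on nitrogen that stays on its atom to a carbonyl oxygen (two bonds from N2) at the transition state and at the end. A hydrogen bond that is not drawn joins H3 to a bridging oxygen of the substrate at the transition state. The thermal terms were taken from the potential without the correction.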